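The forecaster could see two drawn structures, the list of bonds that change, and the method to be used; it could see no energy, no distance and no bond order. The starting material is `C[O:7][N:3](N)/[CH:9]=[CH:1]\[C:6](N)=[O:2]`, and what comes out is `C[O:7][C:6]1(N)[O:2][CH:1]1/[CH:9]=[N:3]/N`. Reading the two drawings side by side is plain enough work. The methoxy oxygen O7 sits on N3 in the starting material and on the former carbonyl carbon C6 in the product, so N3-O7 breaks and C6-O7 forms. The amide oxygen O2 ends up joined to C1 as well as to C6, so C1-O2 forms and a three-membered ring of C6, O2 and C1 closes. The double bond drawn at C9-C1 drops to a single bond, N3-C9 rises to a double bond, and C6-O2 drops to a single bond. The reacting atoms make up a ring of six at the transition state.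

From that much the forecaster reasoned toward a barrier. It reasoned that three bond changes would have to be coordinated at once. It thought that C6 would have to leave its flat arrangement while still tied into its amino group. A reorganisation of this kind, running through the closure of a small ring, should in the forecaster's view cost well above what ordinary pericyclic steps cost. On the look of the saddle point, the forecaster argued that the product should have given up conjugation and taken on the burden of the small ring, so the transition state should look like the product. It therefore expected the bond from nitrogen to oxygen to be stretched a good way already, and it expected the ring-closing bond from O2 to C1 to be advanced to a like degree, with the same distance guessed for both.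

Now to what the calculation gives, starting with geometry. In the starting material the optimised structure has N3-O7 measuring 1.41 Å at the reactant end of the path. At the saddle point the same contact appears as N3-O7 measuring 2.26 Å at the transition state. On this breaking bond, the forecast of 1.90 Å for N3-O7 came out 0.36 Å too short. The ring-closing contact is next, and the saddle point shows C1-O2 measuring 2.24 Å, against C1-O2 measuring 1.44 Å at the product end of the path. The blind forecast of 1.90 Å for C1-O2 at the transition state came out 0.34 Å too short. The third contact is the one that carries the methoxy group across, and here C6-O7 at the transition state, 1.74 Å, is shorter than C1-O2, 2.24 Å. The vibration that takes the molecule over the top is a single imaginary frequency of 443i cm-1, and within it C6-O7 makes up 79% of the stretching of the three forming and breaking bonds in the imaginary mode.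

Distances alone leave open how far each bond has come, and for that a convention is needed: by bond order is meant the Wiberg bond order in the IAO basis, by charge the IAO charge. For the bond being given up, N3-O7 stands at 79% of its change in bond order at the transition state. For the migrating methoxy group's new attachment, C6-O7 stands at 52% of its change in bond order. For the small ring, C1-O2 stands at 14% of its change in bond order. By bond order, then, C1-O2 is much less advanced than N3-O7, against the forecaster's guess that the two would be advanced to a like degree. The sequence is spelled out the same way along the whole route, where along the path C6-O7 lags behind N3-O7 and along the path C1-O2 lags behind C6-O7. All of this happens in one go, as the path has a single stage. Averaging over the set, on average the three forming and breaking bonds stand at 48% of their change in bond order at the transition state. As to where the saddle point lies between the two ends, the blind forecast that the transition state would be late does not hold: the saddle point is central.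

That leaves the energies, and a word on how they are counted: barriers are counted from the minimum at the reactant end of the path; unless something else is named they are given in electronic energy, in the gas phase, at B3LYP-D3(BJ)/def2-SVP. Between the two end points the computed result is a reaction energy in electronic energy between the minima at the two ends of the path at B3LYP-D3(BJ)/def2-SVP in the gas phase that comes to 5.0 kcal/mol. Two further functionals were applied to the same geometries. One of them returns a barrier in electronic energy above the minimum at the reactant end of the path at M06-2X/def2-TZVP//B3LYP-D3(BJ)/def2-SVP in the gas phase that comes to 54.1 kcal/mol. The other returns a barrier in electronic energy above the minimum at the reactant end of the path at ωB97M-V/def2-TZVP//B3LYP-D3(BJ)/def2-SVP in the gas phase that comes to 50.8 kcal/mol. At the level of the geometries themselves the climb comes out as a barrier in electronic energy above the minimum at the reactant end of the path at B3LYP-D3(BJ)/def2-SVP in the gas phase that comes to 43.5 kcal/mol. Set against that value, the blind forecast of 48.0 kcal/mol for the barrier in electronic energy above the minimum at the reactant end of the path at B3LYP-D3(BJ)/def2-SVP in the gas phase came out 4.5 kcal/mol too high.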